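What can be read off the drawing, `C/[C:8]([CH3:7])=[S+:9]/[C-:3]1CCCC1>>C[C:8](=[CH2:7])[S:9][CH:3]1CCCC1`, before anything is computed? S9 carries a formal plus charge and is double-bonded to C8. C8 bears two methyl groups, and one of them is C7, which holds H7. The other neighbour of S9 is C3, with a formal minus charge. That carbon belongs to a ring of five carbon atoms. Which bonds must change? H7-C3 forms and H7-C7 breaks, while C7-C8 rises to a double bond and C8-S9 drops to a single bond. On the right of the arrow, neither formal charge remains.

As drawn, from left to right, this step is a 1,4-shift of a hydrogen in a thiocarbonyl ylide, from an alkyl group on one ylide carbon to the other ylide carbon, giving a vinyl sulfide. This is one of two possible 1,4-hydrogen shifts of this thiocarbonyl ylide, and the other was not computed.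

What should this shift cost? The forecaster reasoned that the cyclic path would be awkward for a hydrogen moving in a line. It reasoned that the cationic sulfur should activate the hydrogen on C7, and that the basic carbon C3 should reach it within one molecule. The forecaster guessed a barrier from this balance. For the overall energy, the forecaster reasoned that losing the charge separation should pay, and that gaining a full carbon-carbon double bond should pay as well.

Before any number can be trusted, what exactly is being counted? What follows is electronic energy at ωB97M-V/def2-TZVP on geometries from B3LYP-D3(BJ)/def2-SVP in the gas phase wherever nothing else is named, with each barrier counted from the reactant at its lowest located minimum.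

How high, then, is the climb? The calculation gives a barrier of 15.4 kcal/mol in electronic energy above the reactant at its lowest located minimum at ωB97M-V/def2-TZVP//B3LYP-D3(BJ)/def2-SVP in the gas phase. The blind forecast of 22.0 kcal/mol for the barrier in electronic energy above the reactant at its lowest located minimum at ωB97M-V/def2-TZVP//B3LYP-D3(BJ)/def2-SVP in the gas phase came out 6.6 kcal/mol too high.

Does the answer depend on the starting point? The path has a minimum of its own at the reactant end, and from there the calculation reports a barrier of 15.4 kcal/mol in electronic energy above the minimum at the reactant end of the path at ωB97M-V/def2-TZVP//B3LYP-D3(BJ)/def2-SVP in the gas phase.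

Does it depend on the method? Keeping the structures of the saddle point and of the minima on both sides as B3LYP-D3(BJ)/def2-SVP gave them, the barrier in electronic energy above the reactant at its lowest located minimum in the gas phase is 14.4 kcal/mol at B3LYP-D3(BJ)/def2-SVP, 15.1 kcal/mol at B3LYP/6-31G(d), 14.2 kcal/mol at M06-2X/6-311+G(d,p) and 15.4 kcal/mol at ωB97M-V/def2-TZVP. A sceptic also wants each shift against the level that supplied the geometries. In electronic energy in the gas phase, the change from B3LYP-D3(BJ)/def2-SVP to B3LYP/6-31G(d)//B3LYP-D3(BJ)/def2-SVP moves the barrier, counted from the reactant at its lowest located minimum, by 0.7 kcal/mol, which counts as about the same. In electronic energy in the gas phase, the change from B3LYP-D3(BJ)/def2-SVP to M06-2X/6-311+G(d,p)//B3LYP-D3(BJ)/def2-SVP moves the barrier, counted from the reactant at its lowest located minimum, by 0.2 kcal/mol, which counts as about the same.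

What happens once a solvent surrounds the molecule? The first solvent comes with two continuum models: going from the gas phase to a conductor-like polarizable continuum model of acetonitrile at B3LYP-D3(BJ)/def2-SVP, in electronic energy, moves the barrier, counted from the reactant at its lowest located minimum, by 0.4 kcal/mol, which counts as about the same, and going from the gas phase to the SMD (solvation model based on density) continuum model of acetonitrile at B3LYP-D3(BJ)/def2-SVP, in electronic energy, moves the barrier, counted from the reactant at its lowest located minimum, by 0.2 kcal/mol, which counts as about the same. The second solvent has two models as well: going from the gas phase to a conductor-like polarizable continuum model of toluene at B3LYP-D3(BJ)/def2-SVP, in electronic energy, moves the barrier, counted from the reactant at its lowest located minimum, by 0.2 kcal/mol, which counts as about the same, and going from the gas phase to the SMD (solvation model based on density) continuum model of toluene at B3LYP-D3(BJ)/def2-SVP, in electronic energy, moves the barrier, counted from the reactant at its lowest located minimum, by 0.0 kcal/mol, which counts as about the same.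

Where does the step lead? The path ends with a -41.5 kcal/mol reaction energy in electronic energy between the minima at the two ends of the path at ωB97M-V/def2-TZVP//B3LYP-D3(BJ)/def2-SVP in the gas phase. The calculation also records a -38.0 kcal/mol reaction energy in electronic energy between the minima at the two ends of the path at B3LYP-D3(BJ)/def2-SVP in the gas phase. The two sides show a -41.6 kcal/mol reaction energy in electronic energy between the separate, relaxed molecules of the two sides at ωB97M-V/def2-TZVP//B3LYP-D3(BJ)/def2-SVP in the gas phase. The blind forecast of -40.0 kcal/mol for the reaction energy in electronic energy between the separate, relaxed molecules of the two sides at ωB97M-V/def2-TZVP//B3LYP-D3(BJ)/def2-SVP in the gas phase came out 1.6 kcal/mol too high, which counts as a hit.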